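How do I read this step off its drawing, and which bonds change between which atoms?

Begin with the groups on the two reacting atoms in `Brc1ccc(C[S@@H+:7][SiH2-:9])cc1>>Brc1ccc(C[S:7][SiH3:9])cc1`. The step drawn here, read from left to right, is a shift of a hydrogen from sulfur to silicon in the Lewis adduct of a silylene with a single thiol molecule, the second half of the insertion into the S-H bond, computed in the gas phase.

In the reactant, `[SiH2-:9][SH+:7]Cc1ccc(Br)cc1`, sulfur S7 carries three groups: the hydrogen H7, the silicon Si9, and a methylene group that leads to a benzene ring with a bromine para to it. S7 bears a formal positive charge, and the drawing marks it as a stereocentre. Its neighbour Si9 bears a formal negative charge and, beyond S7, two hydrogens of its own. The two formal charges stand on adjacent atoms, and the molecule as a whole is neutral. Now look at H7. It is bonded to S7, and S7 is bonded to Si9, so its new bonding partner is the atom next to its old one. The S7-H7 bond breaks and the Si9-H7 bond forms. What is new in the product, `[SiH3:9][S:7]Cc1ccc(Br)cc1`, is a silyl group: Si9 now bears three hydrogens, S7 bears Si9 and the methylene carbon, and neither atom carries a formal charge.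

One level throughout, B3LYP-D3(BJ)/def2-SVP, geometries and harmonic frequencies included; 298.15 K, an ideal gas at 1 atm; in this class one molecule passes through the saddle point; each barrier is taken from the reactant at its lowest located minimum. To reach a free energy of activation the electronic barrier is corrected for zero-point energy, for thermal enthalpy and, through minus the temperature times its change, for entropy. This step's barrier is 15.8 kcal/mol in electronic energy and 13.3 kcal/mol in free energy: a correction of -2.5 kcal/mol. In the 141 steps counted for this class the median correction is -2.2 kcal/mol, four in five from -2.8 kcal/mol to -1.7 kcal/mol; this step's correction lies inside that range. Expect a further step's barrier in free energy to be its electronic barrier less 2.2 kcal/mol, with a margin of 0.6 kcal/mol, as in at least four of five counted steps of the class. Applied here the rule yields 13.6 kcal/mol, the calculation 13.3 kcal/mol; that leaves 0.3 kcal/mol, which is inside the margin.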